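In `C[CH:9]=[O:1].C=[C:5](C)[CH:8](C)[NH2:6]>>[H]/[N:6]=[CH:8]/C.C=[C:5](C)[CH:9](C)[OH:1]` two bonds form, C5-C9 and H6-O1, and two break, C8-C5 and N6-H6. C8-N6 rises to a double bond and C9-O1 drops to a single bond. So C5 passes from C8 to C9, taking its methyl group and its methylene end along, and H6 passes from N6 to O1.

Where do these changes meet? All of them belong to one step with one saddle point, and there the reacting atoms C5, C9, O1, H6, N6 and C8 form a ring of six atoms. The saddle point and the minima on both sides were optimised at B3LYP-D3(BJ)/def2-SVP. Each other level named below is a single point on those geometries.

How high does this saddle point stand at the level of its own geometry? Barriers are counted from the separated molecules; unless something else is named they are given in electronic energy, in the gas phase, at B3LYP-D3(BJ)/def2-SVP. The calculation gives a 52.2 kcal/mol barrier in electronic energy above the separated molecules at B3LYP-D3(BJ)/def2-SVP in the gas phase.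

What lies between the two sides of the reaction? The step carries a reaction energy of 6.3 kcal/mol in electronic energy between the separate, relaxed molecules of the two sides at B3LYP-D3(BJ)/def2-SVP in the gas phase.

What becomes of these two numbers at M06-2X/def2-TZVP, on the same geometries? Computed on those geometries, the step has a 60.9 kcal/mol barrier in electronic energy above the separated molecules at M06-2X/def2-TZVP//B3LYP-D3(BJ)/def2-SVP in the gas phase. Set against B3LYP-D3(BJ)/def2-SVP, M06-2X/def2-TZVP//B3LYP-D3(BJ)/def2-SVP raises the barrier, counted from the separated molecules, by 8.7 kcal/mol, both in electronic energy in the gas phase. Taken the same way, the two sides of the step yield a reaction energy of 4.1 kcal/mol in electronic energy between the separate, relaxed molecules of the two sides at M06-2X/def2-TZVP//B3LYP-D3(BJ)/def2-SVP in the gas phase.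

And at ωB97M-V/def2-TZVP, the remaining level? Here the saddle point stands at a 62.4 kcal/mol barrier in electronic energy above the separated molecules at ωB97M-V/def2-TZVP//B3LYP-D3(BJ)/def2-SVP in the gas phase. Set against B3LYP-D3(BJ)/def2-SVP, ωB97M-V/def2-TZVP//B3LYP-D3(BJ)/def2-SVP raises the barrier, counted from the separated molecules, by 10.1 kcal/mol, both in electronic energy in the gas phase. For the two sides of the step, the computed value is a reaction energy of 4.8 kcal/mol in electronic energy between the separate, relaxed molecules of the two sides at ωB97M-V/def2-TZVP//B3LYP-D3(BJ)/def2-SVP in the gas phase.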